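As drawn, the step is `CCOC(=O)c1cc[c:8](-[c:2]2[n:7][o:4][c:3](=O)[o:5]2)cn1>>CCOC(=O)c1cc[c:8]([N:7]=[C:2]=[O:5])cn1.O=[C:3]=[O:4]`. C8 is a carbon of a pyridine ring, one ring carbon away from the ring nitrogen, and an ethyl ester group sits on the ring carbon opposite C8, directly beside that nitrogen. The substituent on C8 is a heterocycle attached through C2. C2 carries N7 by a double bond and O5 by a single bond; N7 is bonded to O4; C3 stands between O4 and O5 and bears a carbonyl oxygen. This heterocycle has five ring atoms, two carbons, two oxygens and one nitrogen, and it is the part of the reactant that comes apart, one molecule giving two. C8-C2 breaks and C8-N7 forms, a shift of the pyridine ring from C2 to the neighbouring N7. N7-O4 breaks and C3-O5 breaks, which opens the heterocycle on both sides of C3 and cuts that atom loose with O4 and its carbonyl oxygen. O4-C3 rises to a double bond, and this fragment leaves as carbon dioxide. C2-O5 rises to a double bond as well. The other product is an isocyanate, in which C8 now bears N7, and N7 and O5 are each double bonded to C2.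

50 reactions that we have computed ourselves make up a card (the numbers of one class's reactions, counted together) of this reaction's class: each is, as drawn, a loss of carbon dioxide from a dioxazolone to an isocyanate (the Lossen type); they all start from a 1,4,2-dioxazol-5-one whose position 3 bears a pyridin-3-yl ring with a group at its own position 6. Measured from the minimum at the reactant end of the path, every barrier here is an electronic energy at ωB97M-V/def2-TZVP//B3LYP-D3(BJ)/def2-SVP in the gas phase. The card's median barrier is 44.5 kcal/mol, and eight of ten of its barriers lie between 44.1 kcal/mol and 45.0 kcal/mol. For a member left out, the estimate by the others' median lies 0.3 kcal/mol from its calculated barrier on the mean; it comes within two kcal/mol for 100% of the members. The estimate for this reaction is 44.5 kcal/mol: the median of the members beside it. This reaction's own calculation finds a barrier of 44.5 kcal/mol. Against the card's middle eight tenths this barrier lies inside the span. The estimate meets the calculated barrier to the tenth; the card's mean error is 0.3 kcal/mol. At the saddle point, eight of ten of the card's reactions show C8-N7 at 2.13 Å to 2.16 Å; estimate 2.15 Å, calculation 2.16 Å; eight of ten of the card's reactions show C8-C2 at 1.52 Å to 1.53 Å; estimate 1.52 Å, calculation 1.53 Å; eight of ten of the card's reactions show N7-O4 at 1.91 Å to 1.95 Å; estimate 1.93 Å, calculation 1.92 Å; eight of ten of the card's reactions show C3-O5 at 2.06 Å to 2.20 Å; estimate 2.13 Å, calculation 2.20 Å.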